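I start with the drawing. I look at `C[Si](C)(C)[c:9]1[cH:7][cH:3][cH:8]oc1=O` and at `C#C`. The ring of the first has six atoms, one of them oxygen. C9 carries the trimethylsilyl group and stands next to the carbonyl carbon. C8 is bonded to the ring oxygen and carries a hydrogen. As drawn, the step is `C[Si](C)(C)[c:9]1c(=O)o[cH:8][cH:3][cH:7]1.[CH:4]#[CH:5]>>C[Si](C)(C)[C@:9]12C(=O)O[C@H:8]([CH:3]=[CH:7]1)[CH:5]=[CH:4]2`. Two bonds form: C9-C4 and C8-C5. C7-C3 rises to a double bond. C9-C7 drops to a single bond, C3-C8 drops to a single bond, and C4-C5 drops from a triple to a double bond.

What differs? Only the group on C9. The other three pyrones are `O=c1o[cH:8][cH:3][cH:7][c:9]1C(F)(F)F`, `O=c1o[cH:8][cH:3][cH:7][c:9]1F` and `O=c1o[cH:8][cH:3][cH:7][c:9]1Cl`. I sort them by the atom bound to C9. Fluoro and chloro put a halogen atom there. Trimethylsilyl and trifluoromethyl put a silicon or a carbon there, each bearing three substituents. In all four, the group stands directly on a carbon that takes up a new bond.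

Before any number, I take the forecaster's reasoning. The forecaster expected that the fluoro member would have the lowest barrier. It reasoned that fluorine would be small and that a carbon bearing it would turn pyramidal with ease. The forecaster argued that its inductive pull would keep the diene orbitals low, which would suit acetylene. The forecaster thought that chlorine would pull in a similar way but would be larger, and that its lone pairs would help the diene less. The forecaster argued that the trifluoromethyl group would withdraw strongly, yet that its size at the forming bond would put its barrier above those of the halogens. The forecaster expected that the trimethylsilyl member would have the highest barrier, with the size of the group at C9 as the decisive factor. It reasoned that this group would also push the diene orbitals the wrong way.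

Now I need energies. Unless something else is named, an energy here is an electronic energy at ωB97M-V/def2-TZVP on geometries from B3LYP-D3(BJ)/def2-SVP in the gas phase, and a barrier is counted from the separated molecules. The blind forecast that the barriers would rise in the order the fluoro member, the chloro member, the trifluoromethyl member and the trimethylsilyl member holds as far as the calculation tells them apart: in rising order of the barrier in electronic energy above the separated molecules at ωB97M-V/def2-TZVP//B3LYP-D3(BJ)/def2-SVP in the gas phase: the fluoro member, 21.3 kcal/mol, and the chloro member, 21.9 kcal/mol, and the trifluoromethyl member, 22.2 kcal/mol, about the same; the trimethylsilyl member, 23.7 kcal/mol. I note a range of 2.4 kcal/mol between the lowest and the highest value of the barrier in electronic energy above the separated molecules at ωB97M-V/def2-TZVP//B3LYP-D3(BJ)/def2-SVP in the gas phase in the series. Beside it stands a range of 2.0 kcal/mol between the lowest and the highest value of the barrier in electronic energy above the separated molecules at B3LYP-D3(BJ)/def2-SVP in the gas phase in the series.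

Which other quantity moves from member to member? I try the reaction energy. In rising order of the reaction energy in electronic energy between the separate, relaxed molecules of the two sides at ωB97M-V/def2-TZVP//B3LYP-D3(BJ)/def2-SVP in the gas phase: the fluoro member, -40.9 kcal/mol, and the trifluoromethyl member, -40.6 kcal/mol, about the same; the chloro member, -39.1 kcal/mol; the trimethylsilyl member, -36.4 kcal/mol.

Next I go to the geometry of the saddle point. In rising order of the length of C8-C5 at the transition state: the trimethylsilyl member, 2.13 Å, and the chloro member, 2.14 Å, and the trifluoromethyl member, 2.14 Å, about the same; the fluoro member, 2.19 Å. I set the two new bonds side by side in each member. C8-C5 at the transition state of the fluoro member, 2.19 Å, is shorter than C9-C4, 2.24 Å. C9-C4 at the transition state of the chloro member, 2.28 Å, is longer than C8-C5, 2.14 Å. C9-C4 at the transition state of the trifluoromethyl member, 2.30 Å, is longer than C8-C5, 2.14 Å. C8-C5 at the transition state of the trimethylsilyl member, 2.13 Å, is shorter than C9-C4, 2.32 Å.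

Lengths alone leave me wanting bond orders. Bond orders are Wiberg bond orders in the IAO basis, at B3LYP-D3(BJ)/def2-SVP. I take the fluoro member. C9-C4 has covered 31% of the way to its product bond order at the transition state of the fluoro member, and C8-C5 has covered 36% of the way to its product bond order. C8-C5 and C9-C4 are about equally far along at the transition state of the fluoro member. I turn to the trimethylsilyl member. C9-C4 has covered 31% of the way to its product bond order at the transition state of the trimethylsilyl member, and C8-C5 has covered 39% of the way to its product bond order. One question remains: where on the path does the saddle point stand? The transition state is early in all four members.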